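Question: for the rearrangement `CCC[C@@H:7]([CH2:4][CH:1]=[CH2:2])[CH:9]=[CH2:5]>>CCC/[CH:7]=[CH:9]/[CH2:5][CH2:2][CH:1]=[CH2:4]`, what does "the barrier" mean, and how does its value depend on the kind of energy and on the starting point of the count?

The bonds change within a ring of six atoms at the transition state, made up of C2, C1, C4, C7, C9 and C5, and its shape is a chair. In the reactant `CCC[C@@H:7]([CH2:4][CH:1]=[CH2:2])[CH:9]=[CH2:5]` the carbon C7 carries the propyl chain, the methylene C4 of an allyl group and the vinyl group that begins at C9. C2-C5 forms between the two terminal methylene carbons. C4-C7 breaks. C1-C4 rises to a double bond and C7-C9 rises to a double bond. C2-C1 drops to a single bond and C9-C5 drops to a single bond. The product is `CCC/[CH:7]=[CH:9]/[CH2:5][CH2:2][CH:1]=[CH2:4]`, again a chain with two carbon-carbon double bonds.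

How high does the saddle point lie, and which quantities are being compared when a height is quoted? A convention comes before any number: unless something else is named, an energy here is an electronic energy at ωB97M-V/def2-TZVP on geometries from B3LYP-D3(BJ)/def2-SVP in the gas phase, and a barrier is counted from the reactant at its lowest located minimum.

Under this convention the calculation gives a barrier in electronic energy above the reactant at its lowest located minimum at ωB97M-V/def2-TZVP//B3LYP-D3(BJ)/def2-SVP in the gas phase that comes to 37.7 kcal/mol.

What does the zero-point energy do to it? Here going from electronic energy to electronic energy with zero-point energy at B3LYP-D3(BJ)/def2-SVP in the gas phase moves the barrier, counted from the reactant at its lowest located minimum, by 0.6 kcal/mol, which counts as about the same. The thermal terms come next, and going from electronic energy to enthalpy at B3LYP-D3(BJ)/def2-SVP in the gas phase lowers the barrier, counted from the reactant at its lowest located minimum, by 1.4 kcal/mol. With these terms the optimised structures yield a barrier in enthalpy above the reactant at its lowest located minimum at ωB97M-V/def2-TZVP//B3LYP-D3(BJ)/def2-SVP in the gas phase that comes to 36.3 kcal/mol.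

What happens on the way to the free energy? In the harmonic treatment going from electronic energy to free energy (harmonic, 1 atm) at B3LYP-D3(BJ)/def2-SVP in the gas phase moves the barrier, counted from the reactant at its lowest located minimum, by 0.9 kcal/mol, which counts as about the same. The corresponding value is a barrier in free energy (harmonic, 1 atm) above the reactant at its lowest located minimum at ωB97M-V/def2-TZVP//B3LYP-D3(BJ)/def2-SVP in the gas phase that comes to 38.6 kcal/mol.

The standard state of a free energy for a dissolved species is a fixed reference concentration of one mole per litre, used where a gas is referred to a fixed reference pressure. For this step, which has one reactant molecule and one product molecule, the computed result is a barrier in free energy (harmonic, 1 M) above the reactant at its lowest located minimum at ωB97M-V/def2-TZVP//B3LYP-D3(BJ)/def2-SVP in the gas phase that comes to 38.6 kcal/mol.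

From where is the climb counted? The reactant is a flexible chain, and the minimum at which the path ends is a starting point of its own. Counted from there, the saddle point stands at a barrier in electronic energy above the minimum at the reactant end of the path at ωB97M-V/def2-TZVP//B3LYP-D3(BJ)/def2-SVP in the gas phase that comes to 37.4 kcal/mol.

How are the low vibrational modes handled in the free energy? The alternative treatment leads to a barrier in free energy (low modes after Grimme, 1 atm) above the reactant at its lowest located minimum at ωB97M-V/def2-TZVP//B3LYP-D3(BJ)/def2-SVP in the gas phase that comes to 38.1 kcal/mol.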